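`C[N+:2]([C-:8](c1ccccc1F)[CH:3]=[CH2:7])=[CH2:1]`

What happens to this ring closure when the 2-fluorophenyl group on C8 gives way to a 3-chlorophenyl group?

That swap on C8 is the single change between the two structures, and the rest of them is identical. Here is the 2-fluorophenyl member, `C[N+:2]([C-:8](c1ccccc1F)[CH:3]=[CH2:7])=[CH2:1]>>C[N:2]1[C:8](c2ccccc2F)=[CH:3][CH2:7][CH2:1]1`, and here is the 3-chlorophenyl member, `C[N+:2]([C-:8](c1cccc(Cl)c1)[CH:3]=[CH2:7])=[CH2:1]>>C[N:2]1[C:8](c2cccc(Cl)c2)=[CH:3][CH2:7][CH2:1]1`.

Let us read the left side of either one slowly. N2 carries a positive formal charge and a double bond to C1. C8 carries a negative formal charge and the substituted benzene ring, and C3 is joined to C7 by a double bond. Now the right side. C1-C7 forms. N2-C1 drops to a single bond, C3-C7 drops to a single bond, and C8-C3 rises to a double bond. The product holds a five-membered ring.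

Next, see where the change sits. The varied group hangs directly on C8, one end of C8-C3, a bond that changes in the step. The fluorine stands on the ring carbon next to the one bonded to C8, and the chlorine stands one ring carbon beyond that.

Three questions are open. Does the swap alter the barrier, and in which direction? What do C1 and C7, the two ends of the new bond, carry at the transition state? And where does each step end?

A word on the energies now: barriers are counted from the reactant at its lowest located minimum; unless something else is named they are given in electronic energy, in the gas phase, at ωB97M-V/def2-TZVP//B3LYP-D3(BJ)/def2-SVP. Going from the 2-fluorophenyl member to the 3-chlorophenyl member lowers the barrier in electronic energy above the reactant at its lowest located minimum at ωB97M-V/def2-TZVP//B3LYP-D3(BJ)/def2-SVP in the gas phase by 1.5 kcal/mol, from 10.6 kcal/mol to 9.1 kcal/mol.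

Let us turn to the transition states, with one note on the terms: bond orders are Wiberg bond orders in the IAO basis and charges are IAO charges, at B3LYP-D3(BJ)/def2-SVP. Where on the path does each one stand? The transition state is early in both members.

The new bond comes next, with the charges on its two ends. The two members are about the same in the charge on C1 and the charge on C7, all at the transition state.

Where does each step end? In the calculation, the reaction energy in electronic energy between the separate, relaxed molecules of the two sides at ωB97M-V/def2-TZVP//B3LYP-D3(BJ)/def2-SVP in the gas phase for the 3-chlorophenyl member, -46.3 kcal/mol, is lower than that for the 2-fluorophenyl member, -44.7 kcal/mol.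

To see how far the effect hangs on the method, turn to the level of the geometries, where the barrier in electronic energy above the reactant at its lowest located minimum at B3LYP-D3(BJ)/def2-SVP in the gas phase for the 3-chlorophenyl member, 10.8 kcal/mol, is lower than that for the 2-fluorophenyl member, 12.0 kcal/mol.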